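What happens to the barrier of this step when I change the level of theory?

Start with the ring as drawn, `O=[C:7]1[CH2:4][C:3](c2cc(F)cc(F)c2)=[CH:1][CH2:9][O:6]1`. It has six atoms. C7 carries the carbonyl oxygen and is bonded to the ring oxygen O6 and to the methylene C4. C3 bears the aryl ring with its two fluorine atoms and is double-bonded to C1, and the methylene C9 is bonded to C1 and O6. The step drawn here, read from left to right, is a retro-hetero-Diels-Alder loss of carbon dioxide from a 3,6-dihydro-2-pyranone to a diene. Two bonds break, C4-C7 and C9-O6. C4-C3, C1-C9 and O6-C7 each rise to a double bond, and C3-C1 drops to a single bond. The products are carbon dioxide, `O=C=O`, and the diene `C=CC(=C)c1cc(F)cc(F)c1`.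

The saddle point of this step and the minima on both sides were optimised at B3LYP-D3(BJ)/def2-SVP, and every other level is a single point on those geometries. How far does each of those levels shift the barrier? How high is the barrier at each one? What reaction energy does each give?

One convention comes before any number: what follows is electronic energy at B3LYP-D3(BJ)/def2-SVP in the gas phase wherever nothing else is named, with each barrier counted from the reactant at its lowest located minimum.

Take the shifts one level at a time. In the calculation, set against B3LYP-D3(BJ)/def2-SVP, B3LYP/6-31G(d)//B3LYP-D3(BJ)/def2-SVP moves the barrier, counted from the reactant at its lowest located minimum, by 0.1 kcal/mol, which counts as about the same, both in electronic energy in the gas phase. For the next level, set against B3LYP-D3(BJ)/def2-SVP, B3LYP-D3(BJ)/6-31G(d)//B3LYP-D3(BJ)/def2-SVP lowers the barrier, counted from the reactant at its lowest located minimum, by 1.6 kcal/mol, both in electronic energy in the gas phase. The remaining three levels carry other functional names. Of these, set against B3LYP-D3(BJ)/def2-SVP, M06-2X/6-31G(d)//B3LYP-D3(BJ)/def2-SVP raises the barrier, counted from the reactant at its lowest located minimum, by 8.6 kcal/mol, both in electronic energy in the gas phase. The next one is a different name again: set against B3LYP-D3(BJ)/def2-SVP, PBE0-D3(BJ)/def2-SVP//B3LYP-D3(BJ)/def2-SVP raises the barrier, counted from the reactant at its lowest located minimum, by 5.4 kcal/mol, both in electronic energy in the gas phase. For the last of them, set against B3LYP-D3(BJ)/def2-SVP, ωB97X-D/def2-SVP//B3LYP-D3(BJ)/def2-SVP raises the barrier, counted from the reactant at its lowest located minimum, by 7.7 kcal/mol, both in electronic energy in the gas phase.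

Now the barriers themselves, with the geometry's own level at the head and the others in the same order. With the saddle point and the minima on both sides kept as optimised at B3LYP-D3(BJ)/def2-SVP, the barrier in electronic energy above the reactant at its lowest located minimum in the gas phase comes to 37.8 kcal/mol at B3LYP-D3(BJ)/def2-SVP, 37.6 kcal/mol at B3LYP/6-31G(d), 36.2 kcal/mol at B3LYP-D3(BJ)/6-31G(d), 46.4 kcal/mol at M06-2X/6-31G(d), 43.1 kcal/mol at PBE0-D3(BJ)/def2-SVP and 45.5 kcal/mol at ωB97X-D/def2-SVP.

That leaves the two ends of the step, the ring on one side and carbon dioxide with the diene on the other. What reaction energy does each level give?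

The calculation starts from a 3.9 kcal/mol reaction energy in electronic energy between the separate, relaxed molecules of the two sides at B3LYP-D3(BJ)/def2-SVP in the gas phase. Beside it stand a 1.0 kcal/mol reaction energy in electronic energy between the separate, relaxed molecules of the two sides at B3LYP/6-31G(d)//B3LYP-D3(BJ)/def2-SVP in the gas phase and a 4.6 kcal/mol reaction energy in electronic energy between the separate, relaxed molecules of the two sides at B3LYP-D3(BJ)/6-31G(d)//B3LYP-D3(BJ)/def2-SVP in the gas phase. The next pair is an 8.7 kcal/mol reaction energy in electronic energy between the separate, relaxed molecules of the two sides at M06-2X/6-31G(d)//B3LYP-D3(BJ)/def2-SVP in the gas phase and an 11.1 kcal/mol reaction energy in electronic energy between the separate, relaxed molecules of the two sides at PBE0-D3(BJ)/def2-SVP//B3LYP-D3(BJ)/def2-SVP in the gas phase. The list closes with a 7.2 kcal/mol reaction energy in electronic energy between the separate, relaxed molecules of the two sides at ωB97X-D/def2-SVP//B3LYP-D3(BJ)/def2-SVP in the gas phase. Outside that comparison, ωB97M-V/def2-TZVP, which benchmarks usually find more accurate, gives this step a barrier of 43.2 kcal/mol and a reaction energy of +2.4 kcal/mol on the same geometries.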